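The isopropyl member, `CC(C)/[CH:6]=[S+:9]/[O-:3].C[C:7]#[C:4]C(F)(F)F>>CC(C)[C@@H:6]1[S:9][O:3][C:7](C)=[C:4]1C(F)(F)F`, and the 4-chlorophenyl member, `Clc1ccc(/[CH:6]=[S+:9]/[O-:3])cc1.C[C:7]#[C:4]C(F)(F)F>>C[C:7]1=[C:4](C(F)(F)F)[C@@H:6](c2ccc(Cl)cc2)[S:9][O:3]1`.

The two reactions drawn here belong to one class: read from left to right, each is a 1,3-dipolar cycloaddition of a sulfine (a thiocarbonyl oxide) to an alkyne.

One swap between the two: the group on C6 is isopropyl in the isopropyl member and 4-chlorophenyl in the 4-chlorophenyl member. That group is bonded straight to C6, and C6 is a reacting atom that gains a bond. In the 4-chlorophenyl member the chlorine is para on the benzene ring, opposite the ring carbon attached to C6. Everything else is common to both drawings.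

The sulfine is the chain C6, S9, O3: C6 carries its group and one hydrogen and is double-bonded to S9, and S9 carries O3, with a formal plus on S9 and a formal minus on O3. The alkyne partner has the triple bond C4-C7, with a trifluoromethyl group on C4 and a methyl group on C7.

Two bonds form: C6-C4 and O3-C7. They tie the ends of the sulfine to the alkyne carbons, C6 to the trifluoromethyl-bearing carbon and O3 to the methyl-bearing carbon. No bond breaks as drawn. C6-S9 drops to a single bond, and both formal charges are gone.

The product of each member is a neutral five-membered ring running C6, S9, O3, C7, C4. S9 and O3 are neighbours in it, and C4-C7 is the ring's one double bond.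

No structure is optimised anew for either level: the geometries are those of B3LYP-D3(BJ)/def2-SVP; a barrier means, for both members, the height above the separated molecules; all barriers here are electronic energies in the gas phase; at 1.0 kcal/mol or less a gap counts as too close to call.

The barriers at B3LYP-D3(BJ)/def2-SVP are 5.4 kcal/mol for the isopropyl member and 4.8 kcal/mol for the 4-chlorophenyl member; with 0.6 kcal/mol between the two, the barriers are too close to call.

The isopropyl member comes to a barrier of 16.4 kcal/mol at ωB97M-V/def2-TZVP, the 4-chlorophenyl member to one of 14.4 kcal/mol: the 4-chlorophenyl member has the lower one, by 2.0 kcal/mol.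

With the change of level the isopropyl member's barrier moves by +11.0 kcal/mol and the 4-chlorophenyl member's by +9.6 kcal/mol; taken as the 4-chlorophenyl member's barrier less the isopropyl member's, the gap is -0.6 kcal/mol at B3LYP-D3(BJ)/def2-SVP and -2.0 kcal/mol at ωB97M-V/def2-TZVP, a move of 1.4 kcal/mol.

Taking the counted pairs of the class together, 562 pairs of 457 reactions, 10.3 kcal/mol is the median size of a barrier's move and 0.5 kcal/mol that of a gap's; eight of ten gaps move by 1.1 kcal/mol or less; of the 276 pairs whose gap is called at B3LYP-D3(BJ)/def2-SVP, the order is kept at ωB97M-V/def2-TZVP by 214, turned round by none and too close to call for 62; the count holds this pair too.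

Turning to a further pair of the class, carry the gap over from B3LYP-D3(BJ)/def2-SVP to ωB97M-V/def2-TZVP unchanged and allow 1.1 kcal/mol, which covers eight cases of ten; against a gap's 0.5 kcal/mol, a barrier's own median move is 10.3 kcal/mol: twice as much or more; how true either level is lies outside these numbers.

With 1.4 kcal/mol, the move of this pair's gap lies beyond the 1.1 kcal/mol that eight of ten keep; the order of the two is too close to call at B3LYP-D3(BJ)/def2-SVP and called at ωB97M-V/def2-TZVP, with the 4-chlorophenyl member the lower.

How often such an estimate holds was counted on some computed cases of the class; for further cases it may hold less often.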